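Problem. Take the reaction `N[O:3][C:8](N)=O.C[CH2:1]O>>C[CH:1](O)[C:8](N)=O.N[OH:3]`. How high is the barrier, and what kind of transition state does the reaction have: early, central or late? The energies are electronic energies at B3LYP-D3/TZVP in the gas phase, each side as the set optimised it, each molecule on its own: the energies and the saddle point come from the RGD1 data set, which assigned the saddle point to this reaction with a trained classifier and reports no path followed from it at a DFT level. Ours are the bond orders (Wiberg, IAO basis) and the IAO charges, at B3LYP-D3(BJ)/def2-SVP on the set's geometries.

I begin with the structures. The reactants are `N[O:3][C:8](N)=O` and `C[CH2:1]O`. The products are `C[CH:1](O)[C:8](N)=O` and `N[OH:3]`. In the carbamate, C8 is the carbonyl carbon, and it holds O3, which carries an amino group. In the alcohol, C1 is the carbon that bears the hydroxyl group, and H1 is one of its hydrogens.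

Which bonds change? I compare the two sides. C1-H1 breaks. C8-O3 breaks. C1-C8 forms. H1-O3 forms. That makes four bonds, two of each kind. The two molecules swap partners.

What kind of transition state holds all four? C1, H1, O3 and C8 close a ring of four atoms. I commit to that shape.

What are the distances around this ring? The optimised saddle point has lengths of 2.14 Å for C1-C8 and 1.39 Å for H1-O3 and 1.39 Å for C1-H1 and 2.09 Å for C8-O3 at the transition state.

How far has each bond come? On the breaking pair: C1-H1 has made 63% of its change in bond order, and C8-O3 has made 74% of its change in bond order. On the forming pair: C1-C8 has made 30% of its change in bond order, and H1-O3 has made 28% of its change in bond order. Breaking set against forming: C8-O3 is further along than C1-C8 at the transition state, and at the transition state, H1-O3 is less advanced than C1-H1.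

Where does that place the saddle point overall? In the calculation, the four forming and breaking bonds have made 49% of their change in bond order on average at the transition state, and the saddle point is central.

Now the height. The computed energies give a barrier above the separate reactants that comes to 72.7 kcal/mol. How do reactants and products compare in energy? The calculation yields a 2.0 kcal/mol reaction energy. The way back has a 70.7 kcal/mol reverse barrier above the separate products.

Answer: a barrier of 72.7 kcal/mol above the separate reactants at B3LYP-D3/TZVP; a central transition state.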